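`C[SiH:1](C)[CH2:8]/[CH:3]=[CH:4]/c1cccc(F)c1>>C[SiH:1](C)[C@H:4](c1cccc(F)c1)[CH:3]=[CH2:8]`

`CC(C)C/[CH:4]=[CH:3]/[CH2:8][SiH:1](C)C>>CC(C)C[C@H:4]([CH:3]=[CH2:8])[SiH:1](C)C`

One class holds both reactions shown: taken from left to right as drawn, either one is a 1,3-silyl shift of an allylsilane.

The 3-fluorophenyl member and the isobutyl member have the same core: a silicon atom, Si1, with two methyl groups and one hydrogen, and a three-carbon chain, C8, C3 and C4. Reading each left-hand side the way I read a starting material, I see Si1 on the methylene end C8, with the double bond between C3 and C4. Each right-hand side is an isomer with silicon at the other end of the chain, and C8 is a terminal methylene there. The right-hand side has the new bond Si1-C4, and Si1-C8 is lost. C3-C4 drops to a single bond, and C8-C3 rises to a double bond. The one group that is changed is the substituent on C4: a 3-fluorophenyl ring, joined through a ring carbon, in the one member, and an isobutyl group, joined through its methylene carbon, in the other. On the left-hand side that group stands on C4, a carbon of the double bond, with C3 between it and C8. On the right-hand side it stands on the same C4, which then carries Si1 as well.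

Lower means more negative or less positive, and a lower member is named only where the two differ by more than 1.0 kcal/mol; reactants and products keep the structures optimised at B3LYP-D3(BJ)/def2-SVP, at whichever level their energy is computed; the reaction energies compared are electronic ones, for the gas phase; either member's reaction energy is a difference between the reactant and the product, each at its lowest located minimum: right-hand side less left-hand side.

At B3LYP-D3(BJ)/def2-SVP, 5.5 kcal/mol is computed as the reaction energy of the 3-fluorophenyl member, 3.2 kcal/mol as that of the isobutyl member: the isobutyl member is lower in reaction energy by 2.3 kcal/mol.

Taken at ωB97M-V/def2-TZVP, the reaction energy is 3.7 kcal/mol in the 3-fluorophenyl member's case and 2.6 kcal/mol in the isobutyl member's: a difference of 1.1 kcal/mol, and the isobutyl member lies lower.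

Subtracting the 3-fluorophenyl member's reaction energy from the isobutyl member's gives the energy of a formal exchange: the isobutyl member's reaction forwards, the 3-fluorophenyl member's backwards.

As the level changes, the 3-fluorophenyl member's reaction energy shifts by -1.8 kcal/mol, the isobutyl member's by -0.6 kcal/mol; the difference between the two changes by 1.2 kcal/mol, from -2.3 kcal/mol to -1.1 kcal/mol.

From 186 reactions of this class 245 pairs were formed and counted: a pair's difference changes by a median of 0.6 kcal/mol, against 0.8 kcal/mol for a reaction energy alone, both as sizes; in eight pairs out of ten the change is 1.6 kcal/mol or less; of 137 pairs with a lower member at B3LYP-D3(BJ)/def2-SVP, that member is still the lower at ωB97M-V/def2-TZVP in 94, the other one in none, and the call is too close in 43; that count includes this pair.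

In the case of one more pair from this class, the difference at B3LYP-D3(BJ)/def2-SVP is kept as the estimate at ωB97M-V/def2-TZVP, with 1.6 kcal/mol either way covering eight cases out of ten; of the 137 ranked pairs the ranking survives in 94; single reaction energies are shifted more, but less than twice as much: 0.8 kcal/mol against 0.6 kcal/mol in the median; whether either level is right in itself, these counts do not say.

The rule, applied to this pair, misses by 1.2 kcal/mol, within the 1.6 kcal/mol allowed; and the isobutyl member keeps the lower reaction energy from B3LYP-D3(BJ)/def2-SVP to ωB97M-V/def2-TZVP.

How often such an estimate holds was counted on some computed cases of the class; for further cases it may hold less often.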